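Start with the groups on the reacting atoms in `CO[CH:3]=[C:4]=O.CC[C:9](C)=[C:8]=O>>CC[C@:9]1(C)[C:4](=O)[C@H:3](OC)[C:8]1=O`. As drawn, from left to right, this step is a [2+2] cycloaddition of two ketenes to a cyclobutane-1,3-dione. In `CO[CH:3]=[C:4]=O`, C3 carries a methoxy group, bound through its oxygen, and one hydrogen, and a double bond joins it to C4, the carbonyl carbon of this ketene. In `CC[C:9](C)=[C:8]=O`, C9 carries an ethyl group and a methyl group and no hydrogen, and a double bond joins it to C8, the carbonyl carbon of the second ketene. The new bonds pair each substituted carbon with the carbonyl carbon of the other ketene: C3-C8 forms and C4-C9 forms. C3-C4 drops to a single bond, and C9-C8 drops to a single bond. The product `CC[C@:9]1(C)[C:4](=O)[C@H:3](OC)[C:8]1=O` has a ring of four carbons, running C9, C4, C3, C8 and back to C9, with its two carbonyl groups on C4 and C8, opposite each other. C3 and C9 are drawn there as stereocentres, with their configuration given in the structure. As its zero a barrier has the separated molecules; the barriers told here are electronic energies, all at B3LYP-D3(BJ)/def2-SVP; the geometries are those optimised in the gas phase, and a solvent model enters by single-point energies on them. This step's barrier stands at 13.0 kcal/mol in the gas phase and at 9.3 kcal/mol in a conductor-like polarizable continuum model of acetonitrile, and the shift is -3.7 kcal/mol. With 45 steps of this class counted, a median shift of -4.7 kcal/mol is found, and a span of -6.5 kcal/mol to -3.3 kcal/mol for eight of ten; this step belongs to those counted and lies within that span. Where a further step of this class comes in, the class's rule gives that step's barrier in the conductor-like model of acetonitrile as the one in the gas phase less 4.7 kcal/mol; the margin on that is 1.8 kcal/mol, the span's greatest distance from the median; the margin speaks of the shift alone and leaves open whether the continuum model is right. On the present step 13.0 kcal/mol less 4.7 kcal/mol comes out at 8.3 kcal/mol, and the calculation in the conductor-like model of acetonitrile has 9.3 kcal/mol, a distance of 1.0 kcal/mol, inside the margin; without the 4.7 kcal/mol of the rule the gap is 3.7 kcal/mol.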